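`CC(C)(C)c1c[c:2]2c(cc1F)[c:8]([C:9](=[O:6])[O-:3])[n:7][o:1]2`

A: When this carboxylate gives off carbon dioxide, which bond breaks first?

B: Of the two bonds at stake, C9-C8 and N7-O1, which one gives way ahead of the other? We begin with the structures, and here is the step as drawn: `CC(C)(C)c1c[c:2]2c(cc1F)[c:8]([C:9](=[O:6])[O-:3])[n:7][o:1]2>>CC(C)(C)c1c[c:2]([O-:1])c([C:8]#[N:7])cc1F.[C:9](=[O:6])=[O:3]`

As drawn, from left to right, this step is a Kemp decarboxylation, in which a 1,2-benzisoxazole-3-carboxylate loses carbon dioxide as the N-O bond breaks, drawn as one step.

The reactant is a benzene ring fused to a five-membered ring that carries a carboxylate group. O1 is bonded to C2 of the benzene ring and to N7. N7 is joined to C8, and C8 bears C9, the carboxylate carbon, with O6 and the negatively charged O3 on it. A tert-butyl group and a fluorine stand on neighbouring carbons of the benzene ring, and neither sits on a reacting atom.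

Now the products. C9 leaves with O3 and O6 as carbon dioxide, N7 ends up in a cyano group on C8, and O1 stays on C2 with the negative charge. So two bonds break and none forms, while C8-N7 rises to a triple bond and O3-C9 rises to a double bond. Does all of this happen in a single event? How far has each bond come at the saddle point? How high is the barrier, and where does the step end?

For the numbers ahead, charges are IAO charges and bond orders are Wiberg bond orders in the IAO basis, at B3LYP-D3(BJ)/ma-def2-SVP (with p functions on hydrogen). The calculation locates a saddle point with a single imaginary frequency of 408i cm-1, and along the path the bonds change in one stage. The reactant has C9-C8 at 1.53 Å at the reactant end of the path and N7-O1 at 1.40 Å. The optimised transition state has lengths of 1.81 Å for C9-C8 and 2.13 Å for N7-O1 at the transition state.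

How do the two bonds compare there? The bond order of N7-O1 at the transition state, 0.36, is smaller than that of C9-C8, 0.50. In terms of progress, C9-C8 has covered 46% of the way to its product bond order at the transition state, and N7-O1 has covered 67% of the way to its product bond order. On average the two breaking bonds stand at 57% of their change in bond order, and the saddle point is central.

Which atom takes up the negative charge? O1 carries a charge of -0.21 e on O1 at the reactant end of the path, and then a charge of -0.52 e on O1 at the transition state.

So, to your question: along the path N7-O1 changes before C9-C8.

How high is the pass? What follows is electronic energy at PBE0-D3(BJ)/def2-TZVP on geometries from B3LYP-D3(BJ)/ma-def2-SVP (with p functions on hydrogen) in a conductor-like polarizable continuum model of acetonitrile, with each barrier counted from the minimum at the reactant end of the path, wherever nothing else is named; the geometries were optimised in that medium too. The calculation gives a 26.1 kcal/mol barrier above the minimum at the reactant end of the path, in electronic energy at PBE0-D3(BJ)/def2-TZVP//B3LYP-D3(BJ)/ma-def2-SVP (with p functions on hydrogen) in a conductor-like polarizable continuum model of acetonitrile.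

And where does the step end? It closes with a reaction energy of -19.4 kcal/mol between the minima at the two ends of the path, in electronic energy at PBE0-D3(BJ)/def2-TZVP//B3LYP-D3(BJ)/ma-def2-SVP (with p functions on hydrogen) in a conductor-like polarizable continuum model of acetonitrile.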